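The step turns one open-chain isomer into another, and both sides can be read directly from the drawing: `[H]/[N:5]=[CH:9]/[O:4][CH:3](C)O>>C[CH:3](O)[NH:5][CH:9]=[O:4]`. In the reactant, C9 carries one hydrogen, a double bond to N5 and a single bond to O4. N5 bears one hydrogen and has C9 as its only other neighbour. O4 has two neighbours, C9 and C3, and is the link between these two carbon atoms. Beside O4, C3 holds a hydrogen, a methyl group and a hydroxyl group. The methyl and hydroxyl groups stay on C3 on both sides of the arrow, and the hydrogens on N5 and C9 stay where they are. In the product, C3 holds N5 in place of O4, and O4 is left on C9 alone. N5 then has three neighbours: C3, C9 and its hydrogen. C3 now carries a nitrogen and a hydroxyl group, where the reactant has two oxygen atoms on that carbon.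

The four atoms C3, O4, C9 and N5 carry all the changes. C3-N5 forms and C3-O4 breaks. C9-O4 rises to a double bond, and C9-N5 drops to a single bond. Seen from C3, this carbon passes with its methyl and hydroxyl groups from O4 to N5, and at the transition state the reacting atoms form a ring of four atoms. By bond order is meant the Wiberg bond order in the IAO basis.

Three things stay open, and the drawing settles none of them. How high does the transition state stand? Where on the path does it lie? And do the two bonds at C3 change together, or one after the other? To answer them, the reaction is followed from the reactant end. Energies are given in electronic energy at B3LYP-D3(BJ)/def2-SVP in the gas phase, unless something else is named, and a barrier is counted from the minimum at the reactant end of the path.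

The atom to watch throughout is C3, with its two distances, to O4 and to N5. 24% into the stretch of the path in which the bonds change, the electronic energy at B3LYP-D3(BJ)/def2-SVP in the gas phase stands at 32.6 kcal/mol above the minimum at the reactant end of the path; C3-N5 is 2.53 Å long (bond order 0.08), C3-O4 is 1.99 Å long (0.49).

The next place to stop is the saddle point itself, with the same two contacts at C3 in view. 43% into that stretch the energy stands at 41.8 kcal/mol; C3-N5 is 2.43 Å long (bond order 0.22), C3-O4 is 2.25 Å long (0.24). Judged by how far the bond changes have come, the transition state is central. The climb to this saddle point comes out as a 41.8 kcal/mol barrier in electronic energy above the minimum at the reactant end of the path at B3LYP-D3(BJ)/def2-SVP in the gas phase. Beside it stands a 45.6 kcal/mol barrier in electronic energy above the minimum at the reactant end of the path at ωB97M-V/def2-TZVP//B3LYP-D3(BJ)/def2-SVP in the gas phase.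

The third question goes back to the two bonds at C3, each taken on its own. C3-O4 is half changed at 29% of the stretch of the path in which the bonds change, and C3-N5 is half changed at 66% of that stretch. At the transition state, C3-N5 is less advanced than C3-O4. As for the sequence, along the path C3-O4 changes before C3-N5.

Beyond the saddle point, the two distances at C3 are read once more. 98% into the stretch of the path in which the bonds change, the electronic energy at B3LYP-D3(BJ)/def2-SVP in the gas phase stands at 4.5 kcal/mol below the minimum at the reactant end of the path; C3-N5 is 1.67 Å long (bond order 0.83), C3-O4 is 2.60 Å long (0.01). The point at 98% of that stretch is not the path's end: its energy stands 12.6 kcal/mol above the minimum at the product end of the path. The calculation gives a reaction energy of -17.1 kcal/mol in electronic energy between the minima at the two ends of the path at B3LYP-D3(BJ)/def2-SVP in the gas phase.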